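Question: for the ring closure `[CH:4]#[N+:9][NH-:5].CC(=O)N(C)[CH:7]=[CH2:8]>>CC(=O)N(C)[C@H:7]1[NH:5][N:9]=[CH:4][CH2:8]1`, how high is the barrier, what are the lengths of the two forming bonds at the saddle point, and where on the path does the saddle point lie?

The forecaster could see the drawn structures, the list of bonds that change, the level of theory and the medium. It could see none of the calculated energies, lengths or bond orders. As for the names, partner A is `[CH:4]#[N+:9][NH-:5]`, which bears C4, N5 and N9, and partner B is `[CH2:8]=[CH:7]N(C)C(C)=O`, which bears C7 and C8. As drawn, partner A is a chain of three heavy atoms with a formal positive charge on N9 and a formal negative charge on N5. In partner B the alkene carbon C7 bears the amide nitrogen and C8 is the methylene end. Two new bonds form, C4-C8 and N5-C7, and the product holds a ring of five atoms.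

The forecaster reasoned that C4 would be the electrophilic end of partner A and that C8 would be the nucleophilic end of partner B through donation from the amide nitrogen. It thought that the frontier orbital interaction between a high-energy dipole and such an alkene should be strong, so the barrier should be low. The forecaster argued that C4-C8 should join the two best matched centres and should therefore be the shorter contact at the saddle point. N5-C7 was expected to be longer, since the forecaster judged N5 the less electrophilic end and thought that C7 would keep some stabilisation from its amide nitrogen. The forecaster concluded that a low barrier and a strongly exothermic closure should put the saddle point close to the starting partners.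

Now the geometry. The reacting atoms form a ring of five atoms at the saddle point, and the optimised structure has a C4-C8 distance of 2.15 Å at the transition state. The forecast of 2.15 Å for C4-C8 was exactly right, which counts as a hit. The other contact comes out as an N5-C7 distance of 2.73 Å. On this nitrogen-carbon contact, the forecast of 2.45 Å for N5-C7 was 0.28 Å too short.

The next question is how far the bonding has come. For what comes next, by bond order is meant the Wiberg bond order in the IAO basis, by charge the IAO charge, at B3LYP-D3(BJ)/def2-SVP. In the calculation, C4-C8 has covered 32% of the way to its product bond order at the transition state, and N5-C7 has covered 14% of the way to its product bond order. Over both bonds, the two forming bonds have made 23% of their change in bond order on average. Concerning the place of the saddle point on the path, the blind forecast that the transition state would be early holds: the saddle point is early.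

The energy remains. A convention is needed here: the level is ωB97M-V/def2-TZVP//B3LYP-D3(BJ)/def2-SVP in the gas phase and the energies are given in electronic energy, unless something else is named; a barrier is counted from the complex of the two partners. Split into parts, the 12.3 kcal/mol of electronic energy to distort partner A, the 3.3 kcal/mol of electronic energy to distort partner B and the electronic interaction energy of -13.0 kcal/mol between them add up to the barrier of 2.6 kcal/mol in electronic energy above the separated molecules at B3LYP-D3(BJ)/def2-SVP in the gas phase. The path ends with a -60.6 kcal/mol reaction energy in electronic energy between the minima at the two ends of the path at ωB97M-V/def2-TZVP//B3LYP-D3(BJ)/def2-SVP in the gas phase. The climb itself is a barrier in electronic energy above the complex of the two partners at ωB97M-V/def2-TZVP//B3LYP-D3(BJ)/def2-SVP in the gas phase that comes to 12.3 kcal/mol. The blind forecast of 9.0 kcal/mol for the barrier in electronic energy above the complex of the two partners at ωB97M-V/def2-TZVP//B3LYP-D3(BJ)/def2-SVP in the gas phase was 3.3 kcal/mol too low.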